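Let us put on the board what the forecaster could see, and what was hidden. Visible were the two structures, `[H]/[N:7]=[CH:6]/[O:3][CH2:8]C=O` going to `O=C[CH2:8][NH:7][CH:6]=[O:3]`, the list of bonds that change, and the method. Hidden was every number of the calculation.

We read the drawing ourselves before anything else. C8 is a methylene carbon that carries an aldehyde group and hangs on O3. O3 is joined to C6, and C6 is doubly bonded to N7, which bears a hydrogen. In the step N7-C8 forms and O3-C8 breaks. C6 stays attached to both heteroatoms throughout, so the reacting atoms N7, C6, O3 and C8 close a ring of four atoms at the transition state.

Now the reasoning from the structures alone. The forecaster reasoned that the four-membered ring would force the nitrogen to approach the migrating carbon from the side on which the oxygen departs. It reasoned that such a displacement at a saturated carbon should be very costly. The forecaster thought the aldehyde group would help the nitrogen approach slightly, but it thought this could not remove the cost of the ring. The forecaster judged the oxygen a poor leaving group, because in the forecaster's view it would stay tied to the hinge carbon. The forecaster expected the conversion to release energy, and it expected this to offset part of the cost. For the geometry, the forecaster expected both partial bonds to the migrating carbon to be long. It guessed the forming one would be slightly longer than the breaking one. The migrating carbon should then stand roughly midway between the two heteroatoms, a central transition state.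

We turn to the geometry that the calculation gives. It starts with O3-C8 measuring 1.41 Å at the reactant end of the path, and it ends with N7-C8 measuring 1.45 Å at the product end of the path. At the saddle point we find 2.16 Å for N7-C8 and 2.14 Å for O3-C8 at the transition state. To ask how far each bond has come we need a convention: the bond orders are of Wiberg's kind, in the IAO basis and the charges are IAO charges, at B3LYP-D3(BJ)/def2-SVP. On that footing N7-C8 has made 37% of its change in bond order at the transition state, while O3-C8 has made 63% of its change in bond order. For the pair, on average the two forming and breaking bonds stand at 50% of their change in bond order. The hinge shows a C6-O3 bond order of 1.47 and an N7-C6 bond order of 1.53.

What does the passage cost? For what comes next, energies are given in electronic energy at ωB97M-V/def2-TZVP//B3LYP-D3(BJ)/def2-SVP in the gas phase, unless something else is named, and a barrier is counted from the minimum at the reactant end of the path. The calculation gives a barrier of 54.7 kcal/mol in electronic energy above the minimum at the reactant end of the path at ωB97M-V/def2-TZVP//B3LYP-D3(BJ)/def2-SVP in the gas phase. Across the whole step it gives a reaction energy of -16.2 kcal/mol in electronic energy between the minima at the two ends of the path at ωB97M-V/def2-TZVP//B3LYP-D3(BJ)/def2-SVP in the gas phase.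

Now we go through the guesses one at a time. On the new bond, the blind forecast of 2.05 Å for N7-C8 at the transition state came out 0.11 Å too short, which counts as a hit. On the old bond, the forecast of 1.95 Å for O3-C8 came out 0.19 Å too short. On the place of the saddle point along the path, the blind forecast that the transition state would be central holds: this is a central transition state. On the height of the climb, the blind forecast of 50.0 kcal/mol for the barrier in electronic energy above the minimum at the reactant end of the path at ωB97M-V/def2-TZVP//B3LYP-D3(BJ)/def2-SVP in the gas phase came out 4.7 kcal/mol too low.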